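`[H]/N=[CH:12]/[C:3](N)=[CH:9]\C>>C[CH2:9][C:3](N)=[C:12]=N` is the first reaction of this case, and `[H]/N=[CH:8]/[C@H:2](C)[C:5](N)=[O:4]>>[H]/N=[CH:8]/[O:4]/[C:5](N)=[CH:2]/C` is the second reaction. How near to each other do the barriers of a hydrogen shift that builds a ketenimine and of an iminomethyl shift from carbon to oxygen lie, in electronic energy and in free energy alike?

The first reaction begins with `[H]/N=[CH:12]/[C:3](N)=[CH:9]\C`, an open chain of four carbon atoms with two nitrogens attached. Read from the imine end, the carbon chain starts at C12, which bears the hydrogen H12 and is double-bonded to a nitrogen that carries a hydrogen of its own. Next comes C3, which has no hydrogen; it bears an amino group, and a carbon-carbon double bond links it to C9. C9 carries one hydrogen and a methyl group. The reactant thus holds an imine and an alkene, joined through one single bond.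

In the product, `C[CH2:9][C:3](N)=[C:12]=N`, the former H12 sits on C9. Four bonds change. C9-H12 forms and C12-H12 breaks: H12 passes from one end of the three-carbon stretch C12, C3, C9 to the other. C3-C12 rises to a double bond, and C3-C9 drops to a single bond. The reacting atoms at the saddle point form a ring of four atoms: H12, C12, C3 and C9. In the product C12 bears no hydrogen and stands between two double bonds, one to C3 and one to nitrogen. That cumulated unit, the ketenimine, is new. C9 has become the methylene carbon of an ethyl group on C3, and the alkene is gone. Neither nitrogen gains or loses a bond, and the methyl group stays on C9.

The second reaction begins with `[H]/N=[CH:8]/[C@H:2](C)[C:5](N)=[O:4]`, a primary amide. C5 is the carbonyl carbon, double-bonded to O4 and bearing an amino group. Its neighbour C2 is a stereocentre drawn with a defined configuration; it bears one hydrogen, a methyl group and the iminomethyl group, whose carbon is C8. C8 carries one hydrogen and is double-bonded to a nitrogen with a hydrogen of its own.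

In the product, `[H]/N=[CH:8]/[O:4]/[C:5](N)=[CH:2]/C`, the iminomethyl group sits on O4. Four bonds change here too. C8-O4 forms and C2-C8 breaks: the whole group, with C8 at its head, passes from carbon to oxygen. C2-C5 rises to a double bond, and C5-O4 drops to a single bond. The reacting atoms at the saddle point form a ring of four atoms: C8, C2, C5 and O4. The product has no carbonyl group and no stereocentre. O4 now links C5 and C8 through two single bonds, and C5 bears the amino group, O4 and a double bond to C2. C2 keeps its hydrogen and its methyl group. Neither nitrogen gains or loses a bond, and every hydrogen stays on the atom that carried it in the reactant.

The two drawings have several features in common. Each molecule carries an imine with a hydrogen on its nitrogen, an amino group and a methyl group. Each change has the same form: something leaves one end of a three-atom stretch and arrives at the other end, while inside that stretch a double bond trades places with a single one. In each reaction the middle atom of the stretch carries the amino group and keeps it.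

They part in what moves and where it lands. In the first reaction a lone hydrogen travels and lands on carbon; in the second reaction a carbon group with its nitrogen travels and lands on oxygen. All three atoms of the stretch are carbon in the first reaction, while one of them is oxygen in the second reaction. The first reaction has six atoms other than hydrogen, the second reaction seven, and the second reaction alone holds oxygen. Read along the atoms other than hydrogen, the connections in the first reaction are the same at both ends of the drawing; the one atom that changes its neighbour is a hydrogen. In the second reaction those connections change: a sequence of C8, C2 and C5 gives way to a sequence of C8, O4 and C5.

For the hydrogen shift and the iminomethyl shift side by side, in the first reaction a hydrogen is among the atoms whose bonds form or break, in the second reaction none is; both start from one molecule and end as one; the two are paired because their electronic barriers lie within 5.0 kcal/mol, their heavy atoms within three, they share no molecule and are not of one class. Both reactants and both products are neutral and open-chained.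

Each barrier is counted from the minimum at the reactant end of the path; all stand at ωB97M-V/def2-TZVP on geometries from B3LYP-D3(BJ)/def2-SVP in the gas phase. A frequency calculation at B3LYP-D3(BJ)/def2-SVP gives the zero-point and thermal terms; the temperature is 298.15 K.

From electronic energy to free energy, the first reaction's barrier in kcal/mol reads 74.9 (electronic energy), 70.6 (zero-point energy added), 70.5 (enthalpy), 70.7 (free energy, harmonic, 1 atm), 70.6 (free energy, low modes after Grimme, 1 M). The barrier of the second reaction, kind by kind, in kcal/mol: 74.2 (electronic energy), 71.3 (with zero-point energy), 71.3 (enthalpy), 71.6 (free energy, harmonic, 1 atm), 71.4 (free energy, low modes after Grimme, 1 M).

Moving the standard state from 1 atm to 1 M leaves both free-energy barriers as they are: in each reaction one species goes in and one saddle point comes out. Apart from the standard state, the last step moves the first reaction's barrier by about 0.0 and the second's by about -0.2 kcal/mol: the low modes' treatment after Grimme.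

In electronic energy and in free energy (low modes after Grimme, 1 M) alike the two barriers lie within 1.0 kcal/mol of each other. Zero-point energy changes the first reaction's barrier less the second's by -1.4, the step to enthalpy by -0.1, the step to free energy by -0.1 and the last step by +0.1 kcal/mol: -1.5 kcal/mol in all, from +0.7 kcal/mol in electronic energy to -0.8 kcal/mol in free energy (low modes after Grimme, 1 M); a plus raises the first reaction's barrier against the second's. Of the four steps zero-point energy moves the gap most; among pairs of this kind (a hydrogen at the changing bonds in one reaction alone; both from one molecule to one) drawn as this one is, computed alike, in which one step leads at all, it is that step in 74 of every 100. Zero-point energy shifts the first reaction's barrier by -4.3 and the second reaction's by -2.9 kcal/mol; 1.4 kcal/mol lies between the two steps, and the lower one is the first reaction's.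

The bond C12-H12 sits on the imine carbon at the carbon end of the chain, next to C3 and away from the methyl group. Across the two drawn molecules, above 2,500 cm-1 the first reaction has eight modes in the reactant and seven at the saddle point, the second eight and eight; in both the first count equals the number of bonds to hydrogen atoms; the first reaction has one such mode fewer at its saddle point and one bond to hydrogen that breaks, C12-H12; the second reaction has none fewer and none that breaks.

Both drawings carry an imine hydrogen, an amino group and a methyl group, and for the two molecules the modes above 2,500 cm-1 move the first reaction's barrier by -4.6 and the second's by +0.1 kcal/mol: the first reaction's part is the lower by 4.7 kcal/mol; all other modes together move the first's by +0.3 and the second's by -3.0 kcal/mol.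

For the hydrogen shift paired with the iminomethyl shift, the zero-point step is the lower where a hydrogen is among the atoms whose bonds form or break, as in 79 of 100 pairs of this kind; here every pair of the kind is counted, whichever step leads, and only the two zero-point steps are compared. In the first reaction one stretch of a bond to hydrogen, a mode above 2,500 cm-1, is there in the reactant and not at the saddle point: that of the bond that breaks; its zero-point energy comes off the barrier; the modes above 2,500 cm-1 put 4.7 kcal/mol between the two zero-point steps, and all other modes together take back 3.3 kcal/mol of it.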